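Bond to make in `C[C:9]#[N+:7][C-:1](c1ccccc1F)[CH:3]=[CH2:5]>>C[C:9]1=[N:7][C:1](c2ccccc2F)=[CH:3][CH2:5]1`: C9-C5, the one new bond of the step. Bonds to break outright: none on the drawing, which leaves a shift of bond orders along the chain of reacting atoms.

The step drawn here, read from left to right, is a 1,5-electrocyclisation of a C-vinyl nitrile ylide.

The reactant is open-chain, and the five reacting atoms stand in a row: C9, N7, C1, C3, C5. C9 is the nitrile carbon; it carries a methyl group and is triply bonded to N7. N7 bears the formal positive charge and has two neighbours, C9 and C1. C1 bears the formal negative charge, and its three neighbours are N7, C3 of the vinyl group, and a phenyl ring with fluorine on the ring carbon next to the point of attachment. C3 carries one hydrogen and is double-bonded to C5, the methylene end of the vinyl group.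

C9 and C5 are the two ends of the row, and these are the atoms that have to meet. Going through the drawing: C9-C5 forms, C3-C5 drops to a single bond, C1-C3 rises to a double bond, and C9-N7 goes from triple to double. C1-N7 is drawn single on both sides.

The product is a neutral five-membered ring closed by C9-C5, with N7 as its one nitrogen. The methyl group stays on C9, the fluorophenyl ring stays on C1, and C5 is a ring methylene with its two hydrogens.

Electronic energies in the gas phase, barriers from the reactant at its lowest located minimum; both levels on geometries from B3LYP-D3(BJ)/def2-SVP.

The barrier of this step: 11.0 kcal/mol at M06-2X/def2-TZVP; 8.4 kcal/mol at ωB97M-V/def2-TZVP; the move, -2.6 kcal/mol.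

Among the 66 steps of its class computed alike the median move is -2.8 kcal/mol; between -3.2 kcal/mol and -2.6 kcal/mol lie eight of ten: this step lies at the upper edge of that span.

A next step of this class computed alike: its barrier at M06-2X/def2-TZVP plus the class's median, give or take 0.4 kcal/mol, is what to expect at ωB97M-V/def2-TZVP: it held in eight of ten or more of these steps.

On this step itself 11.0 kcal/mol with the median added gives 8.2 kcal/mol, 0.2 kcal/mol from the 8.4 kcal/mol at ωB97M-V/def2-TZVP: within that allowance; taken as it is, the barrier at M06-2X/def2-TZVP misses that at ωB97M-V/def2-TZVP by 2.6 kcal/mol; this step is itself among the 66 steps counted.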